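What sits on the reacting atoms of `C/[CH:5]=[C:6](/C)[CH:9]=[O:1]`? C5 carries one hydrogen and a methyl group, and a double bond joins it to C6. C6 carries a methyl group of its own and has the aldehyde carbon C9 as its third neighbour. C9 carries one hydrogen, and a double bond joins it to O1. The molecule is an unsaturated aldehyde, and one single bond separates its two double bonds.

What does the step do to this molecule? It is drawn as `C/[CH:5]=[C:6](/C)[CH:9]=[O:1]>>C[CH:5]1[CH:9]2[O:1][C:6]21C`. The steps of one class all share one pattern of changing bonds between the same elements; in this step a carbon-carbon bond forms, a carbon-oxygen bond forms, a carbon-carbon double bond becomes a single bond and a carbon-oxygen double bond becomes a single bond; the members are steps that start from one molecule, taken from a public data set and computed anew. The sorting looks at the changing bonds and at which of them share an atom, at nothing beyond in the molecule; the members hold up to 9 non-hydrogen atoms.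

Which bonds change between the labelled atoms? C9-C5 forms, a new bond from the aldehyde carbon to the carbon at the other end of the carbon-carbon double bond. C6-O1 forms, a new bond from the oxygen to the carbon that bears the methyl group and the aldehyde carbon. C6-C5 drops to a single bond, and C9-O1 drops to a single bond. At the saddle point the reacting atoms form a ring of four atoms.

What is new in the product `C[CH:5]1[CH:9]2[O:1][C:6]12C`? It holds two three-membered rings that share the bond between C6 and C9: a carbon ring of C5, C6 and C9, and an epoxide ring of C6, C9 and O1. C6 and C9 each now bear three ring bonds.

On geometries from B3LYP-D3(BJ)/def2-SVP throughout: electronic energies in the gas phase, with barriers from the minimum at the reactant end of the path.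

93.4 kcal/mol at M06-2X/def2-TZVP, 91.8 kcal/mol at ωB97M-V/def2-TZVP: this step's barrier moves by -1.6 kcal/mol between the two. Among the 118 steps of its class computed alike the median move is -1.8 kcal/mol; between -2.7 kcal/mol and -0.7 kcal/mol lie eight of ten: this step lies inside that span. The barrier at ωB97M-V/def2-TZVP of a next step computed alike is estimated by its barrier at M06-2X/def2-TZVP with the class's median added, give or take 1.1 kcal/mol: it held in eight of ten or more of these steps. This step's own barriers, 93.4 kcal/mol at M06-2X/def2-TZVP and 91.8 kcal/mol at ωB97M-V/def2-TZVP, differ by 1.6 kcal/mol; the sum with the median, 91.6 kcal/mol, is 0.2 kcal/mol off, within the allowance. This step is itself among the 118 steps counted.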